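`C[C@H:9](C1CCC1)[OH:1].COC[CH:5]=[O:7]`

Both reactions start from the same alcohol, `C[C@@H:9]([OH:1])C1CCC1`, whose carbon C9 bears a methyl group, a cyclobutyl ring, the hydroxyl oxygen O1 and the hydrogen H9. The partner is an aldehyde, and the group on its carbonyl carbon C5 is what varies: methoxymethyl in `COCC=O`, cyclopropyl in `O=CC1CC1`. The varied group thus sits directly on an atom that gains a bond. The methoxymethyl member is drawn as `C[C@H:9](C1CCC1)[OH:1].COC[CH:5]=[O:7]>>C[C:9](C1CCC1)=[O:1].COC[CH2:5][OH:7]`, the cyclopropyl member as `C[C@H:9](C1CCC1)[OH:1].C1CC1[CH:5]=[O:7]>>C[C:9](C1CCC1)=[O:1].C1CC1[CH2:5][OH:7]`. In each, H9 passes from C9 to C5 and H1 passes from O1 to O7. H9-C5 and H1-O7 form, while H9-C9 and O1-H1 break. C9-O1 rises to a double bond and C5-O7 drops to a single bond.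

From the structures, the forecaster reasoned that the cyclopropyl ring would overlap with the carbonyl pi system and stabilise the aldehyde in its ground state. The forecaster expected that overlap to be lost in the transition state, leaving a sluggish hydride acceptor. The forecaster reasoned that the ether oxygen one carbon away from C5 would withdraw electron density inductively and polarise the carbonyl. The forecaster argued that this oxygen would also stabilise the negative charge developing on O7. The forecaster judged that both effects pointed the same way. The forecaster concluded that the methoxymethyl member would have the lower barrier, and it guessed a size for the gap.

What follows is electronic energy at ωB97M-V/def2-TZVP on geometries from B3LYP-D3(BJ)/def2-SVP in the gas phase, with each barrier counted from the separated molecules, wherever nothing else is named. The order of the two barriers: the blind forecast that the methoxymethyl member would have the lower barrier holds: the barrier in electronic energy above the separated molecules at ωB97M-V/def2-TZVP//B3LYP-D3(BJ)/def2-SVP in the gas phase for the cyclopropyl member, 27.4 kcal/mol, is higher than that for the methoxymethyl member, 21.9 kcal/mol. As to the size of the gap, the blind forecast of 2.5 kcal/mol for the gap by which the methoxymethyl member would lie below the other, both barriers taken in electronic energy above the separated molecules at ωB97M-V/def2-TZVP//B3LYP-D3(BJ)/def2-SVP in the gas phase, came out 3.0 kcal/mol too small. Put as one difference, the barrier in electronic energy above the separated molecules at ωB97M-V/def2-TZVP//B3LYP-D3(BJ)/def2-SVP in the gas phase of the cyclopropyl member lies 5.5 kcal/mol above that of the methoxymethyl member.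

Each transition state can now be read bond by bond, and bond orders are Wiberg bond orders in the IAO basis, at B3LYP-D3(BJ)/def2-SVP. The varied group stands on C5. The bond to ask about next is H9-C5, along with H9-C9 on the same migrating hydrogen. The two members are about the same in the mean share of their change in bond order that the four forming and breaking bonds have made, the share of its change in bond order that H9-C5 has made and the share of its change in bond order that H9-C9 has made, all at the transition state. The hydrogen H1 moves between the two oxygens. Turning to H1-O7, the share of its change in bond order that H1-O7 has made at the transition state of the methoxymethyl member, 44%, is smaller than that at the transition state of the cyclopropyl member, 50%. For O1-H1, the share of its change in bond order that O1-H1 has made at the transition state of the cyclopropyl member, 50%, is larger than that at the transition state of the methoxymethyl member, 44%.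

Within a single member, the bonds can also be set against one another: H1-O7 and O1-H1 are about equally far along at the transition state of the methoxymethyl member, and H9-C9 and H9-C5 are about equally far along at the transition state of the methoxymethyl member. In the other, at the transition state of the cyclopropyl member, H9-C5, H1-O7, H9-C9 and O1-H1 are about equally far along. How evenly the bonds change is given by a synchronicity of 0.94 at the transition state of the methoxymethyl member and a synchronicity of 0.99 at the transition state of the cyclopropyl member. On the position along the path, the transition state is central in both members.

The step ends in the ketone `CC(=O)C1CCC1` and the alcohol `COCCO` or `OCC1CC1`. At that end of the path, the reaction energy in electronic energy between the separate, relaxed molecules of the two sides at ωB97M-V/def2-TZVP//B3LYP-D3(BJ)/def2-SVP in the gas phase for the cyclopropyl member, -1.7 kcal/mol, is higher than that for the methoxymethyl member, -8.5 kcal/mol. Finally, the barrier in electronic energy above the separated molecules at B3LYP-D3(BJ)/def2-SVP in the gas phase for the methoxymethyl member, 13.4 kcal/mol, is lower than that for the cyclopropyl member, 19.5 kcal/mol.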